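In `C[C:7](C)=[N+:8](c1cccc(Cl)c1)[BH3-:5]>>C[CH:7](C)[N:8](c1cccc(Cl)c1)[BH2:5]`, two methyl groups sit on C7, and C7 is drawn with a double bond to N8. N8 carries a phenyl ring with a chlorine atom in the meta position, and it also carries B5, so N8 has three neighbours and bears a formal positive charge. B5 bears three hydrogens, H5 among them, and a formal negative charge. On the right, C7 has four neighbours: its two methyl groups, the former H5 and N8. B5 keeps two hydrogens and N8. Neither formal charge remains, and the ring and its chlorine atom are drawn alike on both sides.

Three changes can be read from the drawing: H5-C7 forms, B5-H5 breaks, and C7-N8 drops to a single bond. H5 starts on boron and ends on carbon, and B5 and C7 share N8 as a neighbour. The step drawn here, read from left to right, is a hydride shift from boron to carbon in the Lewis adduct of a borane and an imine. The step starts from the Lewis adduct of the borane and the imine, and the B-N bond stays; this calculation treats that adduct alone, in the gas phase.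

The drawing leaves open what the way between the two sides looks like, in energy and in the bonds of H5. Each of these matters is taken up in turn. Two conventions apply throughout: the level is B3LYP-D3(BJ)/def2-SVP in the gas phase and the energies are given in electronic energy, unless something else is named; a barrier is counted from the minimum at the reactant end of the path, and by bond order is meant the Wiberg bond order in the IAO basis, by charge the IAO charge.

Where on the way does the transition state lie? The transition state comes at 11% of the stretch of the path in which the bonds change. The path runs in two stages through a single transition state, with no minimum between them.

How far have the forming and breaking bonds changed at that transition state? The two forming and breaking bonds have made 12% of their change in bond order at the transition state, on average: by that measure (under 40% early, over 60% late) it is early; where it lies on the way, in per cent of the stretch, is another measure.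

How high is the barrier to this step? The calculation gives a barrier of 25.1 kcal/mol in electronic energy above the minimum at the reactant end of the path at B3LYP-D3(BJ)/def2-SVP in the gas phase. Beside it stands a barrier of 25.1 kcal/mol in electronic energy above the minimum at the reactant end of the path at ωB97M-V/def2-TZVP//B3LYP-D3(BJ)/def2-SVP in the gas phase.

Now to the atoms. H5 is the one to watch, with its bonds to B5 and C7. 11% into the stretch of the path in which the bonds change, the electronic energy at B3LYP-D3(BJ)/def2-SVP in the gas phase stands at 25.1 kcal/mol above the minimum at the reactant end of the path; H5-C7 is 1.97 Å long (bond order 0.10), B5-H5 is 1.25 Å long (0.81).

Then look again at H5-C7 and B5-H5. 50% into that stretch the energy stands at 10.8 kcal/mol; H5-C7 is 1.18 Å long (bond order 0.65), B5-H5 is 1.51 Å long (0.24). The point at 50% of that stretch is not the path's end: its energy stands 35.2 kcal/mol above the minimum at the product end of the path. For the step, the calculation gives a -24.4 kcal/mol reaction energy in electronic energy between the minima at the two ends of the path at B3LYP-D3(BJ)/def2-SVP in the gas phase.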